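Bonds to sort out in `FC(F)(F)[C:6](=[O:5])[CH-:2][N+:4]#[C:7]c1ccccc1>>FC(F)(F)[c:6]1[o:5][c:7](-c2ccccc2)[n:4][cH:2]1`: C7-O5 forms and closes the ring, C6-O5 drops to a single bond, C2-C6 rises to a double bond, and C7-N4, drawn triple on the left, ends up as a ring bond on the right.

The step drawn here, read from left to right, is a ring closure of a C-acyl nitrile ylide to an oxazole.

Keep the labels straight. C6 is the carbonyl carbon and carries the trifluoromethyl group. C2 is the carbon between C6 and N4; it bears one hydrogen and the formal minus charge. N4 bears the formal plus charge. C7 is the carbon that carries the phenyl ring, and O5 has to reach it. The drawing is an open chain O5, C6, C2, N4, C7, so its two ends must meet. The product is a five-membered ring. Nothing in the drawing is marked as breaking, and the whole job is one new link plus a reshuffling of the bonds along the chain.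

The charges are IAO charges and the bond orders are of Wiberg's kind, in the IAO basis, at B3LYP-D3(BJ)/def2-SVP.

Questions to carry along: how far apart are O5 and C7 at the saddle point? How much has each of the changing bonds moved by then? Does charge shift on either end of the new link on the way up? How high is the climb, and where does the step end?

The optimised saddle point has C7-O5 measuring 2.49 Å at the transition state, and the closed ring has C7-O5 measuring 1.36 Å at the product end of the path. The new link comes with C7-O5 with a bond order of 0.18 at the transition state, and C7-O5 has covered 10% of the way to its product bond order. The same structure has C2-C6 with a bond order of 1.29, C7-N4 with a bond order of 2.24 and C6-O5 with a bond order of 1.58. The saddle point is early.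

On the charge question, the path runs from O5 with a charge of -0.47 e at the reactant end of the path to O5 with a charge of -0.48 e at the transition state. The other end of the new link runs from C7 with a charge of 0.19 e at the reactant end of the path to C7 with a charge of 0.24 e at the transition state.

Now the climb. What follows is electronic energy at PBE0-D3(BJ)/def2-TZVP on geometries from B3LYP-D3(BJ)/def2-SVP in the gas phase, with each barrier counted from the reactant at its lowest located minimum, wherever nothing else is named. In the calculation, on the geometries optimised at B3LYP-D3(BJ)/def2-SVP, the saddle point's and those of the minima on both sides, the barrier in electronic energy above the reactant at its lowest located minimum in the gas phase comes to 1.4 kcal/mol at B3LYP-D3(BJ)/def2-SVP, 1.8 kcal/mol at B3LYP-D3(BJ)/def2-TZVP, 1.8 kcal/mol at M06-2X/6-31G(d), 0.9 kcal/mol at ωB97M-V/def2-TZVP and 1.7 kcal/mol at PBE0-D3(BJ)/def2-TZVP.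

What happens once a medium surrounds the molecule? With the polar choice, the barrier, counted from the reactant at its lowest located minimum, rises by 2.3 kcal/mol on the way from the gas phase into the SMD (solvation model based on density) continuum model of acetonitrile, at B3LYP-D3(BJ)/def2-SVP, in electronic energy. With the other choice, the barrier, counted from the reactant at its lowest located minimum, rises by 1.5 kcal/mol on the way from the gas phase into the SMD (solvation model based on density) continuum model of toluene, at B3LYP-D3(BJ)/def2-SVP, in electronic energy.

Last question, the end of the step: the path closes with a reaction energy of -43.4 kcal/mol in electronic energy between the reactant and the product, each at its lowest located minimum at PBE0-D3(BJ)/def2-TZVP//B3LYP-D3(BJ)/def2-SVP in the gas phase.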